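The reactant `[O:2]=[CH:3]C[C:5]1([OH:8])CN[CH2:6]1` is a four-membered ring that holds one nitrogen. Its carbon C5 bears a hydroxyl group, O8 with H8, and a side chain of one methylene carbon that ends in the aldehyde carbon C3 with its oxygen O2. The ring methylene C6 is bonded to C5 on one side and to the ring nitrogen on the other. With labels the molecule is `C1N[CH2:6][C:5]1(C[CH:3]=[O:2])[OH:8]`.

Which bonds must change to reach `[O:8]=[C:5]1CN[CH2:6][CH:3]([OH:2])C1`? C3-C6 forms and C6-C5 breaks, so C6 passes from the carbinol carbon to the aldehyde carbon and the ring as drawn grows to six members. O2-H8 forms and O8-H8 breaks, so the hydrogen passes from one oxygen to the other. C5-O8 rises to a double bond, and C3-O2 drops to a single bond. At the saddle point the reacting atoms form a ring of six atoms.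

What would one expect from the structures alone? The forecaster pictured a single saddle point in which the hydroxyl oxygen would push while the aldehyde oxygen would pull. It reasoned that C6 should gain a partial bond to C3 while still attached to C5, and it expected a balanced, central saddle point for this reason. The forecaster argued that the new bond to the carbonyl carbon should lead the loss of the old one. It thought that the hydrogen would move with the later part of the skeletal change, so that the path should fall into two stages. The forecaster expected the carbon migration to be costly, and it expected the opening of the small ring to take something off that cost.

Two conventions come next. For the energies, barriers are counted from the minimum at the reactant end of the path; unless something else is named they are given in electronic energy, in the gas phase, at B3LYP-D3(BJ)/def2-SVP. For the bonds, by bond order is meant the Wiberg bond order in the IAO basis.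

Where do the four reacting bonds stand on the way up? The place to look is C6, between its old partner and its new one, and H8 between the two oxygens: at 25% of the stretch of the path in which the bonds change the electronic energy at B3LYP-D3(BJ)/def2-SVP in the gas phase is 41.7 kcal/mol above the minimum at the reactant end of the path, with C3-C6 at 2.40 Å (bond order 0.15), O2-H8 at 1.62 Å (0.15), C6-C5 at 2.04 Å (0.59), O8-H8 at 1.01 Å (0.70).

How high is the top? The path of the calculation passes over a 47.2 kcal/mol barrier in electronic energy above the minimum at the reactant end of the path at B3LYP-D3(BJ)/def2-SVP in the gas phase. A single-point energy on the same geometries yields a 54.2 kcal/mol barrier in electronic energy above the minimum at the reactant end of the path at ωB97M-V/def2-TZVP//B3LYP-D3(BJ)/def2-SVP in the gas phase. On the height, the blind forecast of 30.0 kcal/mol for the barrier in electronic energy above the minimum at the reactant end of the path at B3LYP-D3(BJ)/def2-SVP in the gas phase was 17.2 kcal/mol too low.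

Where on the path does this top lie? The transition state comes at 39% of the stretch of the path in which the bonds change. Regarding its position, the blind forecast that the transition state would be central holds: judged by how far the bond changes have come, the transition state is central.

Do the carbon bonds change one after the other? The forecast that C3-C6 would change before C6-C5 along the path is one that the numbers lean against: the bond orders on the way up put the breaking of C6-C5 ahead, though not by enough on every measure for a firm call.

And how many stages does the path have? As for its shape, the forecast that the path would run in two stages does not hold: the path has a single stage.

What is left to look at is the product end, where C6 should be checked against both carbons and H8 against both oxygens. There, at 99% of the stretch of the path in which the bonds change the electronic energy at B3LYP-D3(BJ)/def2-SVP in the gas phase is 8.8 kcal/mol below the minimum at the reactant end of the path, with C3-C6 at 1.61 Å (bond order 0.94), O2-H8 at 0.98 Å (0.80), C6-C5 at 2.49 Å (0.01), O8-H8 at 1.83 Å (0.07).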